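A: Look at what sits on the reacting atoms in `CC(=O)c1ccc([C@@H:3]([O:5][CH:9]=[CH2:4])[CH:2]=[CH2:1])cc1>>CC(=O)c1ccc(/[CH:3]=[CH:2]\[CH2:1][CH2:4][CH:9]=[O:5])cc1`. C3 carries O5, a hydrogen, an aryl ring with an acetyl group para to C3, and the vinyl group made of C2 and C1.

B: And on the other side of the oxygen?

A: O5 is joined to C9, and C9 is doubly bonded to C4, a methylene end. C1 is a methylene end as well, so the chain has an alkene at each terminus, with C3 and O5 between them.

B: Which bonds have to change?

A: C4-C1 forms and O5-C3 breaks. C9-O5 rises to a double bond, and so does C3-C2. C4-C9 and C2-C1 each drop to a single bond. The reacting atoms make a ring of six atoms, a chair at the saddle point.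

A: As drawn, from left to right, this step is a Claisen-type [3,3]-sigmatropic rearrangement of an allyl vinyl or allyl aryl ether, sulfide or amine.

B: Then what is open is the height of the climb. How high is it, where does the count begin, and how far does the number move from one level to another?

A: For the count, here the level is ωB97M-V/def2-TZVP//B3LYP-D3(BJ)/def2-SVP in the gas phase, energies are told in electronic energy and a barrier is measured from the reactant at its lowest located minimum, save where something else is named. On that footing the step has a 31.9 kcal/mol barrier in electronic energy above the reactant at its lowest located minimum at ωB97M-V/def2-TZVP//B3LYP-D3(BJ)/def2-SVP in the gas phase.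

B: From what other point can the count start?

A: A second count starts where the path itself starts, and it yields a 28.8 kcal/mol barrier in electronic energy above the minimum at the reactant end of the path at ωB97M-V/def2-TZVP//B3LYP-D3(BJ)/def2-SVP in the gas phase.

B: What do other levels give on those structures?

A: From B3LYP-D3(BJ)/def2-SVP to B3LYP/6-31G(d)//B3LYP-D3(BJ)/def2-SVP the barrier, counted from the reactant at its lowest located minimum, moves by 0.2 kcal/mol: the two values count as about the same; both barriers are in electronic energy in the gas phase.

B: That is one pair. Can I see all of them in a row?

A: One set of structures, the saddle point and the minima on both sides as optimised at B3LYP-D3(BJ)/def2-SVP, gives a barrier in electronic energy above the reactant at its lowest located minimum in the gas phase of 25.5 kcal/mol at B3LYP-D3(BJ)/def2-SVP, 25.7 kcal/mol at B3LYP/6-31G(d), 31.8 kcal/mol at M06-2X/6-31G(d), 32.6 kcal/mol at M06-2X/def2-TZVP and 31.9 kcal/mol at ωB97M-V/def2-TZVP.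

B: And the shift for the third entry in that row?

A: From B3LYP-D3(BJ)/def2-SVP to M06-2X/6-31G(d)//B3LYP-D3(BJ)/def2-SVP the barrier, counted from the reactant at its lowest located minimum, rises by 6.3 kcal/mol; both barriers are in electronic energy in the gas phase.

B: The fourth?

A: From B3LYP-D3(BJ)/def2-SVP to M06-2X/def2-TZVP//B3LYP-D3(BJ)/def2-SVP the barrier, counted from the reactant at its lowest located minimum, rises by 7.1 kcal/mol; both barriers are in electronic energy in the gas phase.

B: Where does the step lead?

A: It ends in `CC(=O)c1ccc(/[CH:3]=[CH:2]\[CH2:1][CH2:4][CH:9]=[O:5])cc1`, an aldehyde at C9, with C4 and C1 now joined in the chain and the aryl ring on the new alkene at C3. The geometry's level has a reaction energy of -21.1 kcal/mol in electronic energy between the minima at the two ends of the path at B3LYP-D3(BJ)/def2-SVP in the gas phase. The step has a reaction energy of -20.4 kcal/mol in electronic energy between the minima at the two ends of the path at ωB97M-V/def2-TZVP//B3LYP-D3(BJ)/def2-SVP in the gas phase.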